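What lay open to the forecaster was the drawn reaction, the bonds that change, the level and the medium; every number of the calculation lay hidden. The reaction as drawn is `N#CC/[CH:1]=[CH:9]/[CH:8]=[CH:6]/CCCC[CH:5]=[CH2:4]>>N#CC[C@@H:1]1[CH2:4][C@H:5]2CCCC[C@@H:6]2[CH:8]=[CH:9]1`. As drawn, from left to right, this step is an intramolecular Diels-Alder reaction. The open chain holds a conjugated pair of double bonds, C9-C1 and C6-C8, joined through the single bond C8-C9. At its other end stands a terminal double bond, C5-C4, and four methylene groups link C5 to C6. C1 bears a methylene group that carries the cyano group. Two bonds form, C6-C5 and C1-C4. C9-C1, C6-C8 and C5-C4 each drop to a single bond, and C8-C9 rises to a double bond. The product is a fused bicycle of two six-membered rings, one holding the new double bond and the other built around the four methylene groups of the chain.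

The forecaster reasoned that a cyano group one carbon removed from C1 would withdraw only mildly. It reasoned that the terminal double bond would bring no activating group at all. The forecaster concluded that the step would be essentially unactivated. A moderate enthalpic barrier should then be expected, with an entropic penalty for freezing the tether added on top. The forecaster argued that the tether would constrain C6-C5 and make it the shorter forming bond at the transition state. The forecaster reasoned that C1-C4 would lag and stay the longer of the two. The forecaster reasoned that neither partner would be strongly polarized. With that, the transition state should be central in position.

Turning to the calculation, what follows is free energy (harmonic, 1 M) at ωB97M-V/def2-TZVP on geometries from B3LYP-D3(BJ)/def2-SVP in the gas phase wherever nothing else is named, with each barrier counted from the minimum at the reactant end of the path. The open chain faces a 26.3 kcal/mol barrier in free energy (harmonic, 1 M) above the minimum at the reactant end of the path at ωB97M-V/def2-TZVP//B3LYP-D3(BJ)/def2-SVP in the gas phase. The blind forecast of 28.0 kcal/mol for the barrier in free energy (harmonic, 1 M) above the minimum at the reactant end of the path at ωB97M-V/def2-TZVP//B3LYP-D3(BJ)/def2-SVP in the gas phase lies 1.7 kcal/mol over the calculated value and counts as a hit. Between the open chain and the bicycle stands a reaction energy in free energy (harmonic, 1 M) between the minima at the two ends of the path at ωB97M-V/def2-TZVP//B3LYP-D3(BJ)/def2-SVP in the gas phase that comes to -39.1 kcal/mol.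

The saddle point between them carries a single imaginary frequency of 482i cm-1. Of the stretching of the two forming bonds in the imaginary mode, C6-C5 makes up 50%. The ring fusion at this transition state is trans. The optimised structure of the saddle point has C6-C5 at 2.29 Å at the transition state, and the closed ring has C6-C5 at 1.54 Å at the product end of the path. The blind forecast of 2.16 Å for C6-C5 at the transition state is 0.13 Å shorter than the calculated value and counts as a hit. For the other new bond, the saddle point has C1-C4 at 2.26 Å, and the closed ring has C1-C4 at 1.54 Å at the product end of the path. The blind forecast of 2.32 Å for C1-C4 at the transition state is 0.06 Å longer than the calculated value and counts as a hit.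

How far have the bonds come by this point? Bond orders are Wiberg bond orders in the IAO basis and charges are IAO charges, at B3LYP-D3(BJ)/def2-SVP. At the saddle point the calculation assigns a bond order of 0.32 for C6-C5 at the transition state and a bond order of 0.35 for C1-C4. C6-C5 stands at 33% of its change in bond order, and C1-C4 stands at 35% of its change in bond order. Within the conjugated part of the chain, the same structure has a bond order of 1.37 for C8-C9, a bond order of 1.50 for C6-C8 and a bond order of 1.49 for C9-C1. The terminal double bond shows a bond order of 1.55 for C5-C4. Across the two new bonds the calculation has a synchronicity of 0.96 at the transition state, and C1-C4 and C6-C5 are about equally far along at the transition state. The path runs in one stage. The two forming bonds have made 34% of their change in bond order on average at the transition state. The blind forecast that the transition state would be central does not hold: the transition state is early.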